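`C[C:4]([CH:2]=[CH2:6])=[CH2:8].C1CC1[CH:5]=[O:7]>>C[C:4]1=[CH:2][CH2:6][O:7][C@H:5](C2CC2)[CH2:8]1`

`Cl[C:4]([CH:2]=[CH2:6])=[CH2:8].C1CC1[CH:5]=[O:7]>>Cl[C:4]1=[CH:2][CH2:6][O:7][C@H:5](C2CC2)[CH2:8]1`

Read from left to right, both reactions drawn here are of one class: each is a hetero-Diels-Alder reaction of a diene with a heterodienophile.

One group separates the two structures: C4 of the diene bears a methyl group in the methyl member and a chlorine atom in the chloro member. The rest of the drawing is common to both. The diene is a chain of four carbons, C8, C4, C2 and C6, drawn with double bonds at C8-C4 and C2-C6 and a single bond at C4-C2; it is isoprene in the methyl member and chloroprene in the chloro member. The heterodienophile in both is cyclopropanecarbaldehyde, whose carbonyl carbon C5 carries the cyclopropyl ring and is double-bonded to O7. Two bonds form, C8-C5 and C6-O7, and no bond breaks outright. C8-C4, C2-C6 and C5-O7 each drop to a single bond, and C4-C2 rises to a double bond. The varied group stands on an atom that forms no new bond, directly next to C8, one end of the new C8-C5 bond. Each product is a dihydropyran, a six-membered ring of C4, C2, C6, O7, C5 and C8, with the cyclopropyl ring on the stereocentre C5 and the varied group on the ring's alkene carbon C4.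

No structure is optimised anew for either level: the geometries are those of B3LYP-D3(BJ)/def2-SVP; a gap is called only where it is larger than 1.0 kcal/mol; the two barriers have one kind of zero: the separated molecules; the barriers are told in electronic energy, in the gas phase.

The barriers at M06-2X/def2-TZVP are 30.0 kcal/mol for the methyl member and 28.9 kcal/mol for the chloro member, a gap of 1.1 kcal/mol with the chloro member as the lower.

At ωB97M-V/def2-TZVP, the methyl member has a barrier of 29.5 kcal/mol and the chloro member one of 28.7 kcal/mol; with 0.8 kcal/mol between the two, the barriers are too close to call.

The barriers move by -0.5 kcal/mol for the methyl member and by -0.2 kcal/mol for the chloro member between M06-2X/def2-TZVP and ωB97M-V/def2-TZVP; the chloro member's barrier less the methyl member's makes a gap of -1.1 kcal/mol before the change and of -0.8 kcal/mol after, a move of 0.3 kcal/mol.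

Over 527 counted pairs, made of 530 reactions of this class, the same change of level moves a barrier by 0.5 kcal/mol in the median and a pair's gap by 0.2 kcal/mol, sizes without sign; eight of ten gaps move by 0.4 kcal/mol or less; counted over the 379 pairs whose gap is called at M06-2X/def2-TZVP: the same order at ωB97M-V/def2-TZVP in 361, the other order in none, too close to call in 18; the count holds this pair too.

As for a further pair of this class, the estimate of the gap at ωB97M-V/def2-TZVP is the gap at M06-2X/def2-TZVP, to within 0.4 kcal/mol in eight cases of ten; the barriers themselves move at least twice as far: 0.5 kcal/mol in the median against 0.2 kcal/mol; the 0.4 kcal/mol comes from the spread of the gaps' moves and holds nothing of the error of either level.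

This pair's own move of the gap, 0.3 kcal/mol, lies within the 0.4 kcal/mol of eight in ten; the chloro member has the lower barrier at M06-2X/def2-TZVP; at ωB97M-V/def2-TZVP the two are too close to call.

How often such an estimate holds was counted on some computed cases of the class; for further cases it may hold less often.

Each member's transition state is the exo one; the endo paths are not compared here.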